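`CC(=O)c1ccc[c:2](-[c:6]2[n:7][o:8][c:5](=O)[o:1]2)c1`

Notes on the dioxazolone step. On the reactant side a benzene ring carries two substituents, meta to each other: an acetyl group and a dioxazolone. The dioxazolone is a five-membered ring of two carbons, two oxygens and one nitrogen, with an exocyclic carbonyl oxygen on one of its carbons. The aryl carbon C2 holds C6, and C6 sits between N7 and O1 in the heterocycle. Both ring neighbours of C2 carry hydrogen. N7 is bonded to O8, and O8 and O1 both sit on C5, the carbonyl carbon of the heterocycle. The reaction as drawn: `CC(=O)c1ccc[c:2](-[c:6]2[n:7][o:8][c:5](=O)[o:1]2)c1>>CC(=O)c1ccc[c:2]([N:7]=[C:6]=[O:1])c1.O=[C:5]=[O:8]`. As drawn, from left to right, this step is a loss of carbon dioxide from a dioxazolone to an isocyanate (the Lossen type).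

The product side has two molecules. One is the aryl isocyanate: a benzene ring with its acetyl group, and on C2 the chain of N7, C6 and O1. The other is carbon dioxide, made of C5, O8 and the old carbonyl oxygen. One bond is new, C2-N7. Three are gone: C2-C6, N7-O8 and C5-O1. C2 is bonded to carbon on the left of the arrow and to nitrogen on the right. N7 ends up with C2 and C6 as its neighbours, and with no oxygen. C6-O1 rises to a double bond, the carbon-oxygen bond of the isocyanate. O8-C5 rises to a double bond, one of the two in carbon dioxide.

Electronic energies in the gas phase are used throughout; a reaction energy is the difference between the separate, relaxed molecules of the two sides; both levels are run on one set of geometries, from B3LYP-D3(BJ)/def2-SVP. From M06-2X/def2-TZVP to ωB97M-V/def2-TZVP this step's reaction energy goes from -39.8 kcal/mol to -38.2 kcal/mol, a shift of +1.6 kcal/mol. Among the 256 steps counted for this class, the shift has its median at +1.6 kcal/mol; +1.4 kcal/mol to +1.9 kcal/mol holds eight of ten; this step is among those counted and lies inside that span. On a further step of the class, the reaction energy at ωB97M-V/def2-TZVP is estimated as the one at M06-2X/def2-TZVP plus 1.6 kcal/mol, with a margin of 0.3 kcal/mol (how far the span above reaches from its median); such a margin covers the move from one level to the other and says nothing of the error left at the second. On this step -39.8 kcal/mol plus 1.6 kcal/mol gives -38.2 kcal/mol, which is the value computed at ωB97M-V/def2-TZVP to the tenth.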